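Let us start with what the two paths share, because you will need it at every later step. Both begin from the same pair of molecules, `N#Cc1ccc([N:1]=[N+:2]=[N-:8])cc1` and `C/[CH:7]=[CH:4]\OC(F)(F)F`. Read the labels with me. Along the chain of three nitrogens, N1 carries the ring with the cyano group, N2 stands in the middle and N8 is the terminal atom. Across the carbon-carbon double bond, C4 carries the trifluoromethoxy group and C7 carries the methyl group. On each path two new bonds form. Each product holds a five-membered ring of three nitrogens and two carbons, and in each drawing N1-N2 drops to a single bond and C4-C7 drops to a single bond.

Where, then, is the fork? It lies in which nitrogen meets which carbon. Here is one way: `N#Cc1ccc([N:1]=[N+:2]=[N-:8])cc1.C/[CH:7]=[CH:4]\OC(F)(F)F>>C[C@H:7]1[N:8]=[N:2][N:1](c2ccc(C#N)cc2)[C@H:4]1OC(F)(F)F`. N1-C4 and N8-C7 are the new bonds, and you arrive at `C[C@H]1N=NN(c2ccc(C#N)cc2)[C@H]1OC(F)(F)F`, with the trifluoromethoxy-bearing carbon at the substituted nitrogen. Here is the other way: `N#Cc1ccc([N:1]=[N+:2]=[N-:8])cc1.C/[CH:7]=[CH:4]\OC(F)(F)F>>C[C@@H:7]1[N:1](c2ccc(C#N)cc2)[N:2]=[N:8][C@@H:4]1OC(F)(F)F`. N1-C7 and N8-C4 are the new bonds, and you arrive at `C[C@H]1[C@@H](OC(F)(F)F)N=NN1c1ccc(C#N)cc1`, with the trifluoromethoxy-bearing carbon at the terminal nitrogen.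

One definition before we go on: by bond order is meant the Wiberg bond order in the IAO basis, at B3LYP-D3(BJ)/def2-SVP. Now you have two questions to keep open. How far has each new bond come at each transition state? And how high is each barrier?

Take the substituted-nitrogen path. At its saddle point, N1-C4 has made 29% of its change in bond order at the transition state of the trifluoromethoxy-bearing carbon at substituted nitrogen path. In the same structure, N8-C7 has made 41% of its change in bond order. Now swap the pairing and turn to the terminal-nitrogen path. There, N1-C7 has made 32% of its change in bond order at the transition state of the trifluoromethoxy-bearing carbon at terminal nitrogen path. Its partner bond gives the second figure: N8-C4 has made 39% of its change in bond order.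

What about the barriers? You need the terms of the comparison: here the level is ωB97M-V/def2-TZVP//B3LYP-D3(BJ)/def2-SVP in the gas phase, energies are told in electronic energy and a barrier is measured from the separated molecules, save where something else is named. The barrier in electronic energy above the separated molecules at ωB97M-V/def2-TZVP//B3LYP-D3(BJ)/def2-SVP in the gas phase on the trifluoromethoxy-bearing carbon at terminal nitrogen path, 22.0 kcal/mol, and that on the trifluoromethoxy-bearing carbon at substituted nitrogen path, 21.0 kcal/mol, are about the same. How wide is the gap? The barrier in electronic energy above the separated molecules at ωB97M-V/def2-TZVP//B3LYP-D3(BJ)/def2-SVP in the gas phase of the trifluoromethoxy-bearing carbon at substituted nitrogen path and that of the trifluoromethoxy-bearing carbon at terminal nitrogen path lie 1.0 kcal/mol apart, which counts as about the same. And the verdict? The trifluoromethoxy-bearing carbon at substituted nitrogen path and the trifluoromethoxy-bearing carbon at terminal nitrogen path lie too close to name a winner.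

Now set the two transition states side by side, one question at a time. Where do they stand along their paths? The transition state is early in both paths. How much of the bond making is done on average? The mean share of their change in bond order that the two forming bonds have made at the transition state of the trifluoromethoxy-bearing carbon at terminal nitrogen path, 36%, and that at the transition state of the trifluoromethoxy-bearing carbon at substituted nitrogen path, 35%, are about the same. How evenly do the two new bonds share the work? The synchronicity at the transition state of the trifluoromethoxy-bearing carbon at substituted nitrogen path, 0.83, is smaller than that at the transition state of the trifluoromethoxy-bearing carbon at terminal nitrogen path, 0.90.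

And the products, once relaxed and apart? The reaction energy in electronic energy between the separate, relaxed molecules of the two sides at ωB97M-V/def2-TZVP//B3LYP-D3(BJ)/def2-SVP in the gas phase on the trifluoromethoxy-bearing carbon at substituted nitrogen path, -33.5 kcal/mol, is lower than that on the trifluoromethoxy-bearing carbon at terminal nitrogen path, -29.6 kcal/mol.

One last look, for you to weigh yourself: take the barriers again at the level used for the geometries. The barrier in electronic energy above the separated molecules at B3LYP-D3(BJ)/def2-SVP in the gas phase on the trifluoromethoxy-bearing carbon at terminal nitrogen path, 15.6 kcal/mol, is higher than that on the trifluoromethoxy-bearing carbon at substituted nitrogen path, 14.2 kcal/mol.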